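Take the reaction as drawn, `[CH:9]#[N+:2][CH2-:1].CS[C:7](C)=[CH2:5]>>CS[C@@:7]1(C)[CH2:1][N:2]=[CH:9][CH2:5]1`, and look at what sits on its reacting atoms. Start with `[CH:9]#[N+:2][CH2-:1]`. What does C9 carry? One hydrogen, and a triple bond to N2. N2 bears the formal positive charge, and its only neighbours are C9 and C1. C1 is a methylene end and bears the formal negative charge. Along the chain of three atoms C9, N2 and C1, then, the only substituents are hydrogens: one on C9 and two on C1.

Now turn to `CS[C:7](C)=[CH2:5]`. Are its two alkene carbons alike? They are not. C5 is a methylene end with two hydrogens. C7 has no hydrogen and carries two groups, a methyl group and a methylthio group, the latter joined to C7 through its sulfur. What comes out is `CS[C@@:7]1(C)[CH2:1][N:2]=[CH:9][CH2:5]1`.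

As drawn, from left to right, this step is a 1,3-dipolar cycloaddition of a nitrile ylide to an alkene.

Which bonds form? Two do. C9-C5 joins the carbon with the single hydrogen to the methylene end of the alkene. C1-C7 joins the methylene end of the ylide to the carbon that holds the methyl and methylthio groups. And the bonds already there? C5-C7 drops to a single bond. N2 and C9, triply bonded in the reactant, are joined by a double bond in the product. No atom leaves either partner: every atom of both reactants ends up in the product.

Now walk round the product: C7, C1, N2, C9, C5 and back to C7, a ring of five atoms. The ylide brings three of these atoms, C9, N2 and C1, and the alkene brings two, C5 and C7. What has become of the groups? The methyl and methylthio groups stay on C7, which now has four different neighbours: sulfur, the methyl carbon, C1 and C5. C7 is drawn with a defined configuration. C9 keeps its one hydrogen, and C1 and C5 keep two each. And the formal charges of the ylide? The product is drawn with none.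

Counted from the complex of the two partners, the energies are electronic, at B3LYP-D3(BJ)/def2-SVP in the gas phase; how far a bond has come is measured by the share made of its change in Wiberg bond order from end to end of the path. This step's barrier is 10.7 kcal/mol and its reaction energy -63.0 kcal/mol. At the saddle point C9-C5 measures 2.35 Å (bond order 0.28) and C1-C7 measures 2.53 Å (bond order 0.22). On the mean the two forming bonds have come 25% of their way at the saddle point; the 166 steps of its class computed alike show a median of 23%, eight of ten between 17% and 27%: this step lies inside that span. These steps split at their median reaction energy, -61.9 kcal/mol: the more downhill half has its saddle points at a median of 22%, the other half at 24%: in this class the bonds have come less far at the saddle points of the more downhill steps; this step is of the more downhill half. Beside two other classes computed alike, from the most downhill on, each with its median reaction energy and the median of how far the bonds have come at its saddle points: this step's own class, 166 steps: -61.9 kcal/mol, 23%; 66 steps of the kind a transfer of two hydrogens from formic acid to a carbonyl group, drawn as one step: -17.7 kcal/mol, 42%; 49 steps of the kind a loss of carbon monoxide from a pyrrole-2,3-dione to an imidoylketene: +39.7 kcal/mol, 75%. A next step of this step's class has 6 points to allow for around the class's median: eight of ten or more of its steps keep within that; less far the more downhill that next step is. For steps of this kind the more reliable ωB97M-V/def2-TZVP puts the reaction energy about 8 kcal/mol lower than B3LYP-D3(BJ)/def2-SVP does, which would make it about -71 kcal/mol for this step. At ωB97M-V/def2-TZVP the median reaction energy for this step's class would be about -70 kcal/mol in place of -61.9 kcal/mol. At ωB97M-V/def2-TZVP the median reaction energy for the loss of carbon monoxide from a pyrrole-2,3-dione to an imidoylketene would be about +31 kcal/mol in place of +39.7 kcal/mol.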